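Let us draw the whole step on the board: `C[C:4](=O)[O:5][N-:3][C:9](=[O:7])[C:8](C)(C)c1ccccc1Cl>>C[C:4](=O)[O-:5].C[C:8](C)(c1ccccc1Cl)[N:3]=[C:9]=[O:7]`. We start on the left, at N3. It carries the formal negative charge and has two neighbours, O5 on one side and C9 on the other. O5 is joined to C4, a carbonyl carbon with a methyl group on it. C9 holds the double bond to O7 and is joined to C8, and C8 bears two methyl groups and a phenyl ring with a chlorine next to the point of attachment. Now we look at the right-hand side. C8 is bonded to N3, C9 sits between N3 and O7, and the formal negative charge stands on O5. We can mark the changes directly on the drawing: C8-N3 forms, C8-C9 breaks, N3-O5 breaks, and C9-N3 rises to a double bond.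

As drawn, from left to right, this step is a Lossen rearrangement of an O-acyl hydroxamate anion to an isocyanate and a carboxylate ion.

How high is the saddle point that links these two sides? And what happens to that height as we change the kind of energy we quote? At the top of the board we write down the setting, unless another is named: electronic energy, ωB97M-V/def2-TZVP//B3LYP-D3(BJ)/ma-def2-SVP (with p functions on hydrogen), a conductor-like polarizable continuum model of water, with a barrier measured from the reactant at its lowest located minimum; the geometries were optimised in that medium too. We begin with the bare electronic energy, where the step has a barrier of 31.7 kcal/mol at ωB97M-V/def2-TZVP//B3LYP-D3(BJ)/ma-def2-SVP (with p functions on hydrogen) in a conductor-like polarizable continuum model of water, in electronic energy, above the reactant at its lowest located minimum.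

Next comes the vibrational correction. Zero-point energy is the vibrational energy that every molecule retains even at absolute zero. With that term included, the calculation places the step at a barrier of 28.9 kcal/mol at ωB97M-V/def2-TZVP//B3LYP-D3(BJ)/ma-def2-SVP (with p functions on hydrogen) in a conductor-like polarizable continuum model of water, in electronic energy with zero-point energy, above the reactant at its lowest located minimum. What do we write down for enthalpy? The entry on the board is a barrier of 29.5 kcal/mol at ωB97M-V/def2-TZVP//B3LYP-D3(BJ)/ma-def2-SVP (with p functions on hydrogen) in a conductor-like polarizable continuum model of water, in enthalpy, above the reactant at its lowest located minimum.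

Then we turn to free energy, starting with the harmonic treatment of every mode. Here the step has a barrier of 27.8 kcal/mol at ωB97M-V/def2-TZVP//B3LYP-D3(BJ)/ma-def2-SVP (with p functions on hydrogen) in a conductor-like polarizable continuum model of water, in free energy (harmonic, 1 atm), above the reactant at its lowest located minimum. What happens when we treat the low modes differently? The Grimme treatment gives a barrier of 28.2 kcal/mol at ωB97M-V/def2-TZVP//B3LYP-D3(BJ)/ma-def2-SVP (with p functions on hydrogen) in a conductor-like polarizable continuum model of water, in free energy (low modes after Grimme, 1 atm), above the reactant at its lowest located minimum.

One choice remains on the board, the standard state. For the harmonic treatment, the entry is a barrier of 27.8 kcal/mol at ωB97M-V/def2-TZVP//B3LYP-D3(BJ)/ma-def2-SVP (with p functions on hydrogen) in a conductor-like polarizable continuum model of water, in free energy (harmonic, 1 M), above the reactant at its lowest located minimum. For the Grimme treatment, we write a barrier of 28.2 kcal/mol at ωB97M-V/def2-TZVP//B3LYP-D3(BJ)/ma-def2-SVP (with p functions on hydrogen) in a conductor-like polarizable continuum model of water, in free energy (low modes after Grimme, 1 M), above the reactant at its lowest located minimum.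

Where does the step lead? The path closes with a -31.7 kcal/mol reaction energy at ωB97M-V/def2-TZVP//B3LYP-D3(BJ)/ma-def2-SVP (with p functions on hydrogen) in a conductor-like polarizable continuum model of water, in electronic energy, between the minima at the two ends of the path. Beside it stands a -35.9 kcal/mol reaction energy at B3LYP-D3(BJ)/ma-def2-SVP (with p functions on hydrogen) in a conductor-like polarizable continuum model of water, in electronic energy, between the minima at the two ends of the path.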